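Exam question: follow the step `N#CC[N:9]=[N+:7]=[N-:5].N#Cc1cccc([C:3]#[CH:6])c1>>N#CC[n:9]1[n:7][n:5][cH:6][c:3]1-c1cccc(C#N)c1` along its path, name the bonds that change, and state where its transition state lies and how high its barrier stands.

Two bonds have to be made, N9-C3 and N5-C6, and none is drawn as breaking. The azide `N#CC[N:9]=[N+:7]=[N-:5]` has N9 carrying the cyanomethyl group; N9 is joined to N7, which bears the formal positive charge, and N7 is joined to N5, which bears the formal negative charge. The alkyne `[CH:6]#[C:3]c1cccc(C#N)c1` has a triple bond between C3 and C6; C3 carries the aromatic ring with its cyano group, and C6 carries the hydrogen. N9 and N5 are the two ends of the azide chain, C3 and C6 are the two ends of the triple bond, and each new bond joins one end to one end. The product `N#CC[n:9]1[n:7][n:5][cH:6][c:3]1-c1cccc(C#N)c1` carries a five-membered ring of three nitrogens and two carbons. In that ring the cyanomethyl group stands on N9 and the aromatic ring on C3, so these two groups sit on neighbouring ring atoms, and the hydrogen stays on C6. N7 lies between N9 and N5 in the ring, and C6 is bonded to N5 and C3. Both cyano groups are drawn alike on the two sides.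

The step drawn here, read from left to right, is a 1,3-dipolar cycloaddition of an azide to an alkyne.

Energies and bond orders come next, and they need their conventions. Unless something else is named, barriers are counted from the complex of the two partners and given in electronic energy, in the gas phase, at B3LYP-D3(BJ)/def2-SVP. Charges are IAO charges and bond orders are Wiberg bond orders in the IAO basis.

The atoms to look at are N9 and C3, and N5 and C6, the pairs that have to bond; in the calculation, the point at 3% of the stretch of the path in which the bonds change has an electronic energy at B3LYP-D3(BJ)/def2-SVP in the gas phase of 13.0 kcal/mol above the complex of the two partners, with 2.48 Å for N9-C3 (bond order 0.07), 2.43 Å for N5-C6 (0.09).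

Where does the transition state lie? 28% of the stretch of the path in which the bonds change lies before the transition state. Early or late is judged here by the bond orders: on average the two forming bonds have come 22% of their way at the transition state (early under 40%, late over 60%), which makes it early; the place on the way, in per cent of the stretch, is a second measure. The path has a single stage.

How high is the barrier? The calculation gives a barrier of 19.1 kcal/mol at B3LYP-D3(BJ)/def2-SVP in the gas phase, in electronic energy, above the complex of the two partners, and beside it stands a barrier of 23.3 kcal/mol at ωB97M-V/def2-TZVP//B3LYP-D3(BJ)/def2-SVP in the gas phase, in electronic energy, above the complex of the two partners.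

Now the two new bonds again, N9-C3 and N5-C6, along the computed path: the point at 97% of the stretch of the path in which the bonds change has an electronic energy at B3LYP-D3(BJ)/def2-SVP in the gas phase of 51.8 kcal/mol below the complex of the two partners, with 1.47 Å for N9-C3 (bond order 1.12), 1.40 Å for N5-C6 (1.27). The point at 97% of that stretch is not the path's end: its energy stands 13.7 kcal/mol above the minimum at the product end of the path. The computed step carries a -65.5 kcal/mol reaction energy at B3LYP-D3(BJ)/def2-SVP in the gas phase, in electronic energy, between the minima at the two ends of the path.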